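`CC(=O)N(C)[C@H]1C[C@@:3]2(C)[N:1]=[CH:9][C@@H:5]1[N:2]=[N:7]2`

Before any numbers, look at what sits around the two carbons that must let go of nitrogen. In the bicyclic reactant, C3 carries a methyl group and is bonded to N1 of the imine, to N7 of the azo bridge and to a ring methylene. C5 carries a single hydrogen and is bonded to C9, the imine carbon, and to N2 of the azo bridge. Its other neighbour is the ring carbon that holds the amide group, whose nitrogen bears a methyl and an acetyl group. The step as drawn is `CC(=O)N(C)[C@H]1C[C@@:3]2(C)[N:1]=[CH:9][C@@H:5]1[N:2]=[N:7]2>>CC(=O)N(C)[C@H]1C[C:3](C)=[N:1][CH:9]=[CH:5]1.[N:2]#[N:7]`. As drawn, from left to right, this step is a retro-Diels-Alder loss of dinitrogen from the bicyclic adduct of an azine and an alkene. Reading the two sides, C3-N7 and N2-C5 break and N2 and N7 leave as dinitrogen. C3-N1 rises to a double bond, C5-C9 rises to a double bond, and C9-N1 drops to a single bond.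

From these structures one would expect the stability of free dinitrogen to keep the barrier down. The forecaster reasoned that the azo bond would already be prepared to become a triple bond. It argued that C3 would be the weak point because a quaternary carbon with a methyl group beside N1 should give up its bond to N7 readily. The forecaster thought that N2-C5 at the plainer carbon C5 would lag and that C3-N7 would lengthen earlier along the path. It concluded that both changes would still fall within one smooth descent, in one stage. The forecaster reasoned that so large a driving force should give an early transition state close to the reactant.

Now for the calculation. For the numbers, the level is B3LYP-D3(BJ)/def2-SVP in the gas phase and the energies are given in electronic energy, unless something else is named; a barrier is counted from the minimum at the reactant end of the path. By bond order is meant the Wiberg bond order in the IAO basis, by charge the IAO charge.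

The bonds to watch are C3-N7 and N2-C5: at 4% of the stretch of the path in which the bonds change the electronic energy at B3LYP-D3(BJ)/def2-SVP in the gas phase is 1.8 kcal/mol above the minimum at the reactant end of the path, with C3-N7 at 1.60 Å (bond order 0.83), N2-C5 at 1.60 Å (0.85).

Where does the transition state lie? The transition state comes at 25% of the stretch of the path in which the bonds change. The blind forecast that the transition state would be early holds: judged by how far the bond changes have come at the transition state, 37% on average (under 40% early, over 60% late), the transition state is early; the per cent of the stretch says where it lies on the way, which is another measure.

How high is the pass? The climb comes out as a 9.6 kcal/mol barrier in electronic energy above the minimum at the reactant end of the path at ωB97M-V/def2-TZVP//B3LYP-D3(BJ)/def2-SVP in the gas phase. On the path itself stands a 6.5 kcal/mol barrier in electronic energy above the minimum at the reactant end of the path at B3LYP-D3(BJ)/def2-SVP in the gas phase. The blind forecast of 18.0 kcal/mol for the barrier in electronic energy above the minimum at the reactant end of the path at B3LYP-D3(BJ)/def2-SVP in the gas phase lies 11.5 kcal/mol over the calculated value.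

Do C3-N7 and N2-C5 change together or one after the other? The blind forecast that C3-N7 would change before N2-C5 along the path does not hold: along the path N2-C5 and C3-N7 change together. C3-N7 is half changed at 34% of the stretch of the path in which the bonds change, and N2-C5 is half changed at 33% of that stretch. As for the shape of the path, the blind forecast that the path would run in one stage holds: along the path the bonds change in one stage.

Back at C3 and C5, with N2 and N7 moving off, at 96% of the stretch of the path in which the bonds change the electronic energy at B3LYP-D3(BJ)/def2-SVP in the gas phase is 21.8 kcal/mol below the minimum at the reactant end of the path, with C3-N7 at 2.47 Å (bond order 0.05), N2-C5 at 2.50 Å (0.05).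

The point at 96% of that stretch is not the path's end: its energy stands 15.3 kcal/mol above the minimum at the product end of the path. The calculation gives a reaction energy in electronic energy between the minima at the two ends of the path at B3LYP-D3(BJ)/def2-SVP in the gas phase that comes to -37.1 kcal/mol.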